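`C/[N:8]=[N+:7](\C)[N-:9]C(=O)C(F)F.FC(F)(F)[C:4]#[CH:2]`

Let us draw the ring of five atoms on the board: N8, N7 and N9 from one molecule, C2 and C4 from the other. All the bonds that change in this step lie in that ring. We write the reaction out as drawn: `C/[N:8]=[N+:7](\C)[N-:9]C(=O)C(F)F.FC(F)(F)[C:4]#[CH:2]>>C[N:8]1[N:7](C)[N:9](C(=O)C(F)F)[CH:2]=[C:4]1C(F)(F)F`.

As drawn, from left to right, this step is a 1,3-dipolar cycloaddition of an azimine to an alkyne.

Take the three nitrogens on the left. N8 carries a methyl group and a double bond to N7. N7 carries the second methyl group and the formal positive charge. N9 carries the formal negative charge and an acyl group, a carbonyl with a difluoromethyl group on it. In the alkyne, C4 carries the trifluoromethyl group, C2 carries a hydrogen, and the two carbons share a triple bond.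

Now the product on the right. N8 is joined to C4 and N9 is joined to C2, so the three nitrogens and the two carbons close into a five-membered ring. Each atom of the ring keeps the group it came with, and the drawing has lost its formal charges. Two bonds form, N8-C4 and N9-C2. N8-N7 drops to a single bond. C4-C2 drops to a double bond.

That leaves two things open on the board. Where along the path does the transition state lie? And do the two new bonds change together or one after the other?

We need two conventions for what comes next. The level is B3LYP-D3(BJ)/def2-SVP in the gas phase and the energies are given in electronic energy, unless something else is named; a barrier is counted from the complex of the two partners. Charges are IAO charges and bond orders are Wiberg bond orders in the IAO basis.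

Now we walk along the path from the reactant end. At each stop we look at the same two pairs of atoms, N8 with C4 and N9 with C2, and we note the energy beside them. At 24% of the stretch of the path in which the bonds change the electronic energy at B3LYP-D3(BJ)/def2-SVP in the gas phase is 10.0 kcal/mol above the complex of the two partners, with N8-C4 at 2.39 Å (bond order 0.15), N9-C2 at 2.33 Å (0.15).

Next on the board is the top of the energy profile. Where does it stand on the path? The transition state lies at 42% of the stretch of the path in which the bonds change. Judged by how far the bond changes have come, the transition state is early. For its height, the calculation gives a barrier of 12.4 kcal/mol in electronic energy above the complex of the two partners at B3LYP-D3(BJ)/def2-SVP in the gas phase. Beside that number we write a barrier of 14.9 kcal/mol in electronic energy above the complex of the two partners at ωB97M-V/def2-TZVP//B3LYP-D3(BJ)/def2-SVP in the gas phase. The path runs in one stage.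

Now the two new bonds on their own. We mark one point on the path for each. N8-C4 reaches half of its change at 59% of the stretch of the path in which the bonds change, and N9-C2 reaches half of its change at 55% of that stretch.

One more stop remains on this stretch, and we look at the same two pairs of atoms, N8 with C4 and N9 with C2, and at the energy beside them. At 96% of the stretch of the path in which the bonds change the electronic energy at B3LYP-D3(BJ)/def2-SVP in the gas phase is 31.0 kcal/mol below the complex of the two partners, with N8-C4 at 1.49 Å (bond order 1.03), N9-C2 at 1.49 Å (0.96). The point at 96% of that stretch is not the path's end: its energy stands 22.7 kcal/mol above the minimum at the product end of the path. The calculation gives a -53.7 kcal/mol reaction energy in electronic energy between the minima at the two ends of the path at B3LYP-D3(BJ)/def2-SVP in the gas phase.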